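Which bonds have to be made and broken, and between which labelled atoms, in `C/[N+:9]([CH2-:5])=[CH:7]/[C:2](C)=O.CO[C:1](C)=[CH2:6]>>CO[C@@:1]1(C)[C@@H:7]([C:2](C)=O)[N:9](C)[CH2:5][CH2:6]1`?

The step drawn here, read from left to right, is a 1,3-dipolar cycloaddition of an azomethine ylide to an alkene.

Which bonds change? C7-C1 forms and C5-C6 forms, and C1-C6, the double bond of the alkene, drops to a single bond, as does C7-N9, the double bond to nitrogen in the ylide.

What does the ylide bring? In `C/[N+:9]([CH2-:5])=[CH:7]/[C:2](C)=O`, N9 carries a formal positive charge, a methyl group and a double bond to C7. C5 is a methylene end with a formal negative charge. C7 bears one hydrogen and an acetyl group, attached through its carbonyl carbon C2.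

What does the alkene bring? In `CO[C:1](C)=[CH2:6]`, C1 bears a methoxy group and a methyl group, and C6 is a terminal methylene.

What is new in the product? `CO[C@:1]1(C)[CH2:6][CH2:5][N:9](C)[C@@H:7]1[C:2](C)=O` is a pyrrolidine, a five-membered ring of C1, C7, N9, C5 and C6, with N9 now an uncharged amine nitrogen. C1 and C7 are saturated stereocentres, and C5 and C6 are linked methylene groups.

Both barriers are electronic energies in the gas phase, counted from the separated molecules, on geometries from B3LYP-D3(BJ)/def2-SVP.

Between B3LYP-D3(BJ)/def2-SVP and ωB97M-V/def2-TZVP this step's barrier moves by +6.5 kcal/mol: from 2.7 kcal/mol to 9.2 kcal/mol. In its class, 170 steps computed alike, the same change comes to +3.7 kcal/mol in the median and to between +2.4 kcal/mol and +5.0 kcal/mol in eight of ten: this step lies over the upper end of that span. For a next step computed alike, put the ωB97M-V/def2-TZVP barrier at the B3LYP-D3(BJ)/def2-SVP barrier plus the class's median, allowance 1.3 kcal/mol: in the class itself that held for eight of ten or more of the steps. Left as it stands, this step's 2.7 kcal/mol at B3LYP-D3(BJ)/def2-SVP lies 6.5 kcal/mol from its barrier at ωB97M-V/def2-TZVP; the sum comes to 6.4 kcal/mol with the median, 2.8 kcal/mol away: outside the allowance. None of the 170 steps counted is this step.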